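`C1COC([c:1]2[n:10][n:2][cH:11][n:3][n:9]2)O1.[CH:7]#[CH:4]>>C1COC([C@:1]23[N:10]=[N:2][C@H:11]([N:3]=[N:9]2)[CH:7]=[CH:4]3)O1`

`C1COC([c:1]2[n:10][n:2][cH:11][n:3][n:9]2)O1.C[C:4]#[CH:7]>>C[C:4]1=[CH:7][C@@H:11]2[N:2]=[N:10][C@@:1]1(C1OCCO1)[N:9]=[N:3]2`

As drawn, from left to right, either reaction is a Diels-Alder reaction of an azine with an alkyne.

Both reactions start from the same ring of six atoms: C1, N10, N2, C11, N3 and N9, four nitrogens and two carbons. C11 carries a hydrogen, and C1 carries a cyclic acetal, a five-membered ring with two oxygens. In the hydrogen member and in the methyl member alike, the alkyne adds across the ring through C7 and C4: C11-C7 forms and C1-C4 forms, two new bonds, and no bond is drawn as breaking. The C7-C4 triple bond becomes a double bond. In the ring, N3-N9 and N2-N10 rise to double bonds, and C11-N3, N9-C1, C11-N2 and N10-C1 drop to single bonds. The one group that changes sits on C4. The hydrogen member has a hydrogen there and the methyl member a methyl group, so the group stands directly on an atom that gains a bond, the atom that joins C1. C7 carries a hydrogen in each. Each product is bicyclic: C1 and C11 are the bridgeheads, linked by three two-atom bridges, N10-N2, N9-N3 and C4-C7, and all four nitrogens stay in it.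

Gaps of 1.0 kcal/mol or less are left uncalled; all barriers here come from one level, B3LYP-D3(BJ)/def2-SVP, in the gas phase; the two barriers have the same kind of zero: the separated molecules; one set of geometries, from B3LYP-D3(BJ)/def2-SVP, serves both kinds of energy, and the harmonic frequencies come from there too; 298.15 K and 1 atm, ideal gas, are the conditions of the free energies; the free energy, unlike the electronic energy, counts that two separate molecules give up free motion to reach one saddle point.

The hydrogen member comes to a barrier of 10.7 kcal/mol in electronic energy, the methyl member to one of 12.4 kcal/mol: the hydrogen member has the lower barrier, by 1.7 kcal/mol.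

In free energy the calculation gives 23.5 kcal/mol for the hydrogen member and 26.7 kcal/mol for the methyl member, a gap of 3.2 kcal/mol with the hydrogen member as the lower.

The barriers move by +12.8 kcal/mol for the hydrogen member and by +14.3 kcal/mol for the methyl member between electronic energy and free energy; the methyl member's barrier less the hydrogen member's makes a gap of +1.7 kcal/mol before the change and of +3.2 kcal/mol after, a move of 1.5 kcal/mol.

For the 50 pairs counted in this class, which 50 reactions make up, the same change of the kind of energy moves a barrier by 13.6 kcal/mol in the median and a pair's gap by 1.3 kcal/mol, sizes without sign; eight of ten gaps move by 1.7 kcal/mol or less; of the 22 pairs whose gap is called in electronic energy, the order in free energy is the same in 13, the reverse in none and too close to call in 9; this pair is among those counted.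

Turning to a further pair of the class, the gap in free energy is usually found within 1.7 kcal/mol of the gap in electronic energy; the barriers themselves move at least twice as far: 13.6 kcal/mol in the median against 1.3 kcal/mol; the 1.7 kcal/mol comes from the spread of the gaps' moves and says nothing of the error of the harmonic treatment.

The gap of this pair moves by 1.5 kcal/mol, which lies within the 1.7 kcal/mol that covers eight cases of ten; the hydrogen member has the lower barrier in electronic energy and in free energy alike: the order holds.

How often such an estimate holds was counted on some computed cases of the class; for further cases it may hold less often.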